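In `C1(C[CH2:8][N:4](CC=1)CCC#Cc1ccc(O)cc1)c1ccccc1.c12C(=O)N([O:2])C(c1cccc2)=O>>c1(ccc(cc1)C#CCC[N:4]1CC=C(C[CH:8]1)c1ccccc1)O.c1cc2C(=O)N(C(c2cc1)=O)[OH:2]`, how high is the barrier for H8 to move from C8 to O2?

Notes to self, reading the drawing. H8-O2 forms and C8-H8 breaks. Read left to right, the step is a hydrogen atom transfer to the phthalimide N-oxyl radical.

What surrounds the reacting atoms? The substrate has a six-membered ring with one nitrogen and one carbon-carbon double bond, and a phenyl group stands on one of the alkene carbons. C8 is a ring carbon bonded to N4, and it carries H8 plus one further hydrogen. Its other ring neighbour is a methylene group, which is bonded to the ring carbon with the phenyl group. N4 carries the side chain: two methylene groups, then a triple bond, then a hydroxyphenyl ring. O2 is the oxygen on the imide nitrogen of the phthalimide oxyl, and that nitrogen is bonded to two carbonyl carbons. In the product, O2 bears the former H8, and C8 bears one hydrogen and the unpaired electron.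

What is open? How long are H8-O2 and C8-H8 at the transition state? N4-C8 is drawn single on both sides, so does its length differ between the structures?

The transition state has 1.38 Å for H8-O2 and 1.24 Å for C8-H8 in the transition structure. For reference, the computation finds a C8-H8 distance of 1.10 Å at the reactant end of the path and H8-O2 at 1.00 Å at the path's end. Turning to the ring bond, the optimised structures have N4-C8 measuring 1.45 Å at the reactant end, N4-C8 at 1.40 Å at the transition state and N4-C8 at 1.37 Å at the end of the path.

Now the height asked about at the top. For the energies, counting starts at the two partners' complex, in gas-phase electronic energy. Behind the structures and energies stands a neural network potential, OrbMol v2. The potential approximates ωB97M-V with def2-TZVPD. Electronic energies were corrected by a small network taught on similar steps at the potential's target DFT level. For H8 moving from C8 to O2, the computation gives an activation barrier of 14.4 kcal/mol. And how do the two sides of the step compare? The step comes with an energy change of 4.0 kcal/mol between the path's two minima, where the products lie together as one complex. The start is one located arrangement of the partners, in one conformer, which need not be the lowest. The electronic energies contain no zero-point energy, while a hydrogen moves in this step.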